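The reactant `O=[C:8]1[NH:3]C[CH:9]=[N:1]N1` is a six-membered ring. The carbonyl carbon C8 carries the exocyclic oxygen and two ring nitrogens: N3, which bears a hydrogen and is joined on its other side to a methylene group, and a second nitrogen with a hydrogen that leads on to N1. N1 is doubly bonded to C9, a carbon with one hydrogen, and C9 is joined to the same methylene group that sits next to N3. With its labels the step is written `O=[C:8]1N[N:1]=[CH:9]C[NH:3]1>>O=[C:8]1N[N:1]1[C@H:9]1C[NH:3]1`.

In the product `O=[C:8]1N[N:1]1[C@H:9]1C[NH:3]1` there are two three-membered rings joined through the N1-C9 link. One of them holds C8, N1 and the unlabelled nitrogen; the other holds C9, the methylene carbon and N3. To get there, N3-C9 forms and C8-N1 forms, while N3-C8 breaks and C9-N1 drops to a single bond. At the saddle point the reacting atoms N1, C9, N3 and C8 form a ring of four atoms.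

The structures as drawn say which bonds change. They are silent on the cost. How high is the barrier, and how much does the answer move when the level is changed while the geometries are kept? The saddle point and the minima on both sides were optimised at B3LYP-D3(BJ)/def2-SVP, and every other level enters as a single point on those structures. As a convention for what comes next, energies are given in electronic energy at B3LYP-D3(BJ)/def2-SVP in the gas phase, unless something else is named, and a barrier is counted from the minimum at the reactant end of the path.

For the geometry's own level the calculation finds a barrier of 109.0 kcal/mol in electronic energy above the minimum at the reactant end of the path at B3LYP-D3(BJ)/def2-SVP in the gas phase, and the two ends of the path are separated by a 75.8 kcal/mol reaction energy in electronic energy between the minima at the two ends of the path at B3LYP-D3(BJ)/def2-SVP in the gas phase.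

The levels can be taken by name, beginning with the one that keeps the basis set of the optimisation. This single point yields a barrier of 108.5 kcal/mol in electronic energy above the minimum at the reactant end of the path at B3LYP/def2-SVP//B3LYP-D3(BJ)/def2-SVP in the gas phase. Set against the starting level, in electronic energy in the gas phase, the change from B3LYP-D3(BJ)/def2-SVP to B3LYP/def2-SVP//B3LYP-D3(BJ)/def2-SVP moves the barrier, counted from the minimum at the reactant end of the path, by 0.5 kcal/mol, which counts as about the same. The accompanying value for the overall change is a 74.6 kcal/mol reaction energy in electronic energy between the minima at the two ends of the path at B3LYP/def2-SVP//B3LYP-D3(BJ)/def2-SVP in the gas phase.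

The two remaining levels share another basis set. One of them returns a barrier of 101.0 kcal/mol in electronic energy above the minimum at the reactant end of the path at M06-2X/def2-TZVP//B3LYP-D3(BJ)/def2-SVP in the gas phase, together with a 66.5 kcal/mol reaction energy in electronic energy between the minima at the two ends of the path at M06-2X/def2-TZVP//B3LYP-D3(BJ)/def2-SVP in the gas phase. As for the displacement, in electronic energy in the gas phase, the change from B3LYP-D3(BJ)/def2-SVP to M06-2X/def2-TZVP//B3LYP-D3(BJ)/def2-SVP lowers the barrier, counted from the minimum at the reactant end of the path, by 8.0 kcal/mol.

The other has a barrier of 101.3 kcal/mol in electronic energy above the minimum at the reactant end of the path at ωB97M-V/def2-TZVP//B3LYP-D3(BJ)/def2-SVP in the gas phase, along with a 68.7 kcal/mol reaction energy in electronic energy between the minima at the two ends of the path at ωB97M-V/def2-TZVP//B3LYP-D3(BJ)/def2-SVP in the gas phase. Here, in electronic energy in the gas phase, the change from B3LYP-D3(BJ)/def2-SVP to ωB97M-V/def2-TZVP//B3LYP-D3(BJ)/def2-SVP lowers the barrier, counted from the minimum at the reactant end of the path, by 7.7 kcal/mol.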